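Bonds to make and break in `COC(=O)[C:1]1=[C:3](C=O)[CH2:7][C:4](=O)[O:2][CH2:8]1>>COC(=O)[C:1]([C:3](C=O)=[CH2:7])=[CH2:8].O=[C:4]=[O:2]`, going by the labels. C7-C4 breaks and C8-O2 breaks, and those are the two bonds lost outright. No new bond joins atoms that were apart. The remaining four changes are changes of order along bonds that stay: C7-C3 rises to a double bond, C1-C8 rises to a double bond, O2-C4 rises to a double bond, and C3-C1 drops to a single bond.

Now the reactant itself, `COC(=O)[C:1]1=[C:3](C=O)[CH2:7][C:4](=O)[O:2][CH2:8]1`, walked round by hand. Its ring has six atoms, in this order: C1, C3, C7, C4, O2, C8. C1 and C3 share the ring's double bond. C1 carries the methyl ester group and C3 carries the formyl group. C7 is a methylene between C3 and C4, and C8 is a methylene between C1 and O2. C4 is the carbonyl carbon of the cyclic ester, and O2 is the ring oxygen.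

Note to self: check every ring bond against the list of changes. All six ring bonds are on it, while the formyl and ester groups stand on no bond of the list. Drawn with curved arrows, three electron pairs moving round the ring cover the whole redrawing.

Where do the atoms end up? C4 keeps its carbonyl oxygen and O2, and that three-atom unit comes away as `O=C=O`, carbon dioxide. C7, C3, C1 and C8 stay joined as a chain of four carbons, `[CH2:7]=[C:3](C=O)[C:1](=[CH2:8])C(=O)OC`, a diene with methylene ends at C7 and C8, and each of those two carbons keeps its two hydrogens. The ring is gone and two molecules stand in its place.

So how high is the saddle point between `COC(=O)C1=C(C=O)CC(=O)OC1` and these two products?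

No structure was relaxed in a solvent: each number there rests on single points at the gas-phase geometries and is set against the gas phase; energies are electronic, at B3LYP-D3(BJ)/def2-SVP, the barrier counted from the minimum at the reactant end of the path; 0.5 kcal/mol or less counts as about the same. The calculation finds a barrier of 43.6 kcal/mol in the gas phase for this step. For acetonitrile, the conductor-like model raises the barrier by 0.2 kcal/mol; SMD raises it by 0.6 kcal/mol: the first counts as about the same as in the gas phase. For toluene, the conductor-like model raises the barrier by 0.2 kcal/mol; SMD raises it by 0.7 kcal/mol: the first counts as about the same as in the gas phase. In the conductor-like model the barrier comes out about the same in acetonitrile and in toluene: 0.0 kcal/mol apart. The charges are IAO charges. The labelled atoms are the six ring atoms as drawn, C1, C3, C7, C4, O2 and C8, and at them C7-C4 and C8-O2 break, C7-C3, C1-C8 and O2-C4 rise to double bonds, and C3-C1 drops to a single bond. The labelled atoms bear 0.20 e more charge, whatever its sign, at the transition state than at the reactant end of the path. Take 100 steps computed alike whose labelled atoms bear over 0.10 e more charge, signs aside, at the transition state: acetonitrile in the conductor-like model lowers the barrier in 64 of them, leaves it about the same in 21 and raises it in 15; this step is among the 21 with about the same barrier; in SMD acetonitrile raises this step's barrier.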